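`O=[C:5]1[O:8][C@@H:4]2[CH:11]=[CH:3][C@@:10]1(F)[CH:6]=[CH:1]2>>O=[C:5]=[O:8].F[c:10]1[cH:3][cH:11][cH:4][cH:1][cH:6]1`

`O=[C:5]1[O:8][C@@H:4]2[CH:11]=[CH:3][C@@:10]1(F)[CH:6]=[C:1]2c1ccco1>>O=[C:5]=[O:8].F[c:10]1[cH:3][cH:11][cH:4][c:1](-c2ccco2)[cH:6]1`

As drawn, from left to right, either reaction is a retro-Diels-Alder loss of carbon dioxide from the bicyclic adduct of a 2-pyrone and an alkyne.

Single change between the two structures: the hydrogen member has a hydrogen on C1, and the 2-furyl member has a 2-furyl group on that same atom, attached through the furan carbon next to the ring oxygen. Everything else is drawn alike. Each reactant is a bicyclic lactone with bridgeheads C4 and C10, and three bridges join them. One bridge is C5 and O8, the ester link, with C5 as the carbonyl carbon. The second is C3 double-bonded to C11, and the third is C6 double-bonded to C1. C10 bears the fluorine; C4 bears a hydrogen and O8.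

In both members two bonds break, C10-C5 and C4-O8, and no bond forms between atoms that were unbonded. O8-C5 rises to a double bond. The six carbons C10, C3, C11, C4, C1 and C6 stay joined in their ring, which ends up as a benzene ring.

The changed group stands next to a reacting atom: C1 is bonded directly to C4, one end of the breaking C4-O8, and C1 keeps its three neighbours.

The products are carbon dioxide, from C5, O8 and the carbonyl oxygen, and a benzene ring bearing fluorine. For the hydrogen member that is fluorobenzene. For the 2-furyl member it is a fluorobenzene with the 2-furyl group meta to fluorine, C6 lying between C10 and C1.

The kind of energy and the medium stay the same throughout: electronic energy, in the gas phase; the energies at both levels rest on the geometries optimised at B3LYP-D3(BJ)/def2-SVP; for either member a barrier is the height above the reactant at its lowest located minimum; at 1.0 kcal/mol or less a gap counts as too close to call.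

For the hydrogen member the barrier at B3LYP-D3(BJ)/def2-SVP is 13.1 kcal/mol, for the 2-furyl member it is 15.0 kcal/mol; the gap is 1.9 kcal/mol, and the lower barrier is the hydrogen member's.

The barriers at B3LYP-D3(BJ)/def2-TZVP are 11.7 kcal/mol for the hydrogen member and 13.9 kcal/mol for the 2-furyl member: the two lie 2.2 kcal/mol apart, and the hydrogen member has the lower barrier.

With the change of level the hydrogen member's barrier moves by -1.4 kcal/mol and the 2-furyl member's by -1.1 kcal/mol; the gap between the two, counted as the 2-furyl member's barrier less the hydrogen member's, changes from +1.9 kcal/mol to +2.2 kcal/mol, by 0.3 kcal/mol.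

For the 329 pairs counted in this class, which 247 reactions make up, barriers move by 1.6 kcal/mol in the median, gaps by 0.2 kcal/mol, each taken without its sign; in eight of ten pairs the gap moves by 0.3 kcal/mol at most; taken over the 129 pairs whose gap is called at B3LYP-D3(BJ)/def2-SVP: the same order at B3LYP-D3(BJ)/def2-TZVP in 111, the other order in none, too close to call in 18; this pair is among those counted.

If a further pair of this class is in question, the gap at B3LYP-D3(BJ)/def2-SVP stands for the gap at B3LYP-D3(BJ)/def2-TZVP, give or take 0.3 kcal/mol in eight cases of ten; the barriers themselves move at least twice as far: 1.6 kcal/mol in the median against 0.2 kcal/mol; what is counted is what the change of level does to a pair's gap, not the error of either level.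

Here the gap moves by 0.3 kcal/mol, which is within the allowance of 0.3 kcal/mol; the hydrogen member has the lower barrier at B3LYP-D3(BJ)/def2-SVP and at B3LYP-D3(BJ)/def2-TZVP alike: the order holds.

How often such an estimate holds was counted on some computed cases of the class; for further cases it may hold less often.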